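What is the barrier of this step, and how does the number depend on the kind of energy and on the starting point of the count?

In `CC(=O)N[c:9]1o[cH:3][cH:6][cH:7]1.FC(F)C[CH:8]=[O:4]>>CC(=O)N[C@:9]12O[C@H:3]([CH:6]=[CH:7]1)[O:4][C@H:8]2CC(F)F`, C9 is a ring carbon that bears the amide nitrogen of an acetamide group and is bonded to the ring oxygen. C3, the other carbon on that oxygen, bears only hydrogen. C8 is the aldehyde carbon, O4 is its oxygen, and a methylene carrying a difluoromethyl group is bonded to C8. Two bonds form, C9-C8 and C3-O4. C8-O4, C9-C7 and C3-C6 drop to single bonds and C7-C6 rises to a double bond. As drawn, from left to right, this step is a hetero-Diels-Alder reaction of a diene with a heterodienophile. The transition state is exo, and its reacting atoms form a ring of six atoms.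

The forecaster reasoned that the amide nitrogen on C9 should make the furan a more reactive diene toward the carbonyl group. It reasoned that the same nitrogen should favour a bond from C8 to C3. The forecaster expected the drawn pairing to build positive character at the far end of the ring, and it expected the nitrogen to give no direct help there. The forecaster thought the difluoromethyl group should make C8 a sharper electrophile and help somewhat. The forecaster reasoned that the two new sigma bonds should outweigh the lost carbonyl pi bond and the cost of giving up the furan ring system. It expected the step to run downhill overall.

Throughout, unless something else is named, barriers are counted from the separated molecules and given in electronic energy, in the gas phase, at ωB97M-V/def2-TZVP//B3LYP-D3(BJ)/def2-SVP. The calculation finds a barrier of 21.9 kcal/mol in electronic energy above the separated molecules at ωB97M-V/def2-TZVP//B3LYP-D3(BJ)/def2-SVP in the gas phase. The blind forecast of 27.0 kcal/mol for the barrier in electronic energy above the separated molecules at ωB97M-V/def2-TZVP//B3LYP-D3(BJ)/def2-SVP in the gas phase proved 5.1 kcal/mol too high.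

The kind of energy comes next. Zero-point energy brings a barrier of 23.9 kcal/mol in electronic energy with zero-point energy above the separated molecules at ωB97M-V/def2-TZVP//B3LYP-D3(BJ)/def2-SVP in the gas phase. Enthalpy gives a barrier of 22.9 kcal/mol in enthalpy above the separated molecules at ωB97M-V/def2-TZVP//B3LYP-D3(BJ)/def2-SVP in the gas phase. The free energy of activation is the gap in free energy between the transition state and the starting molecules, the quantity that enters the rate of a step. Here the saddle point stands at a barrier of 38.2 kcal/mol in free energy (harmonic, 1 atm) above the separated molecules at ωB97M-V/def2-TZVP//B3LYP-D3(BJ)/def2-SVP in the gas phase. Treatment of the low modes gives a barrier of 38.6 kcal/mol in free energy (low modes after Grimme, 1 atm) above the separated molecules at ωB97M-V/def2-TZVP//B3LYP-D3(BJ)/def2-SVP in the gas phase. The standard state then brings a barrier of 36.3 kcal/mol in free energy (harmonic, 1 M) above the separated molecules at ωB97M-V/def2-TZVP//B3LYP-D3(BJ)/def2-SVP in the gas phase. With both choices in place, the count arrives at a barrier of 36.7 kcal/mol in free energy (low modes after Grimme, 1 M) above the separated molecules at ωB97M-V/def2-TZVP//B3LYP-D3(BJ)/def2-SVP in the gas phase.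

The zero of the count is the remaining question. Counted from the complex of the two partners the barrier in electronic energy at B3LYP-D3(BJ)/def2-SVP in the gas phase is 12.0 kcal/mol higher than counted from the separated molecules. The depth of the complex is no sharp number here: in a double-zeta basis close partners borrow each other's basis functions, and that lowers both the complex and the transition state by a few kcal/mol against the separated molecules. The complex of the two partners is the minimum at the reactant end of the path, a starting point of its own. From it the saddle point stands at a barrier of 30.3 kcal/mol in electronic energy above the complex of the two partners at ωB97M-V/def2-TZVP//B3LYP-D3(BJ)/def2-SVP in the gas phase. The matching count for free energy is a barrier of 33.6 kcal/mol in free energy (harmonic, 1 atm) above the complex of the two partners at ωB97M-V/def2-TZVP//B3LYP-D3(BJ)/def2-SVP in the gas phase.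

Now to where the step leads. The path closes with a reaction energy of 6.2 kcal/mol in electronic energy between the minima at the two ends of the path at ωB97M-V/def2-TZVP//B3LYP-D3(BJ)/def2-SVP in the gas phase. The same two ends show a reaction energy of 13.3 kcal/mol in electronic energy between the minima at the two ends of the path at B3LYP-D3(BJ)/def2-SVP in the gas phase. The free molecules show a reaction energy of -2.3 kcal/mol in electronic energy between the separate, relaxed molecules of the two sides at ωB97M-V/def2-TZVP//B3LYP-D3(BJ)/def2-SVP in the gas phase. The blind forecast of -9.0 kcal/mol for the reaction energy in electronic energy between the separate, relaxed molecules of the two sides at ωB97M-V/def2-TZVP//B3LYP-D3(BJ)/def2-SVP in the gas phase proved 6.7 kcal/mol too low.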